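`[cH:1]1[cH:8][n:3][n:4][cH:5][n:6]1.CC(C)/[CH:9]=[CH:2]/C>>CC(C)[C@@H:9]1[C@H:5]2[N:4]=[N:3][C@H:8]([CH:1]=[N:6]2)[C@H:2]1C`

`[cH:1]1[cH:8][n:3][n:4][cH:5][n:6]1.C/[CH:2]=[CH:9]/[N+](=O)[O-]>>C[C@@H:2]1[C@H:8]2[CH:1]=[N:6][C@H:5]([N:4]=[N:3]2)[C@H:9]1[N+](=O)[O-]`

The two reactions shown share their class: either one, taken from left to right as drawn, is a Diels-Alder reaction of an azine with an alkene or allene.

Both the isopropyl member and the nitro member have on the left-hand side the same six-membered ring, with the nitrogen atoms N3, N4 and N6 and the carbon atoms C1, C5 and C8, beside an alkene whose double bond joins C2 and C9, with a methyl group on C2. The right-hand side of each is a single bridged bicyclic molecule. Its bridgehead carbons are C5 and C8, and three bridges of two atoms each link them: N3 and N4, N6 and C1, C9 and C2. In both reactions C8-C2 forms and C5-C9 forms. No atoms bonded on the left-hand side are parted on the right-hand side. C2-C9 drops to a single bond. Around the ring, C8-N3, N4-C5, C1-C8 and C5-N6 each drop to a single bond, while N3-N4 and C1-N6 each rise to a double bond. The one group that is changed stands on C9: an isopropyl group in the isopropyl member, a nitro group in the nitro member, bonded through its nitrogen atom. On the left-hand side that group sits on an alkene carbon, and on the right-hand side on the same carbon, now bonded to C5 as well: directly on an atom whose bonds change.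

Either member's reaction energy is a difference between the separate, relaxed molecules of the two sides: right-hand side less left-hand side; two reaction energies within 1.0 kcal/mol of each other are too close to call; otherwise the more negative one is named as the lower; what is compared throughout is the reaction energy at B3LYP-D3(BJ)/def2-SVP in the gas phase; reactants and products keep the structures optimised at B3LYP-D3(BJ)/def2-SVP, where their harmonic frequencies are computed as well; the conditions behind a free energy are an ideal gas at 1 atm for each molecule, and 298.15 K; two molecules end as one in both reactions: translation and rotation are given up for vibration, a loss of entropy that the free energy counts and the electronic energy does not.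

In electronic energy the reaction energy of the isopropyl member is -15.1 kcal/mol and that of the nitro member -12.6 kcal/mol: the isopropyl member is lower in reaction energy by 2.5 kcal/mol.

In free energy, 4.2 kcal/mol is computed as the reaction energy of the isopropyl member, 5.4 kcal/mol as that of the nitro member; the isopropyl member's reaction energy is the lower of the two, by 1.2 kcal/mol.

The difference, the nitro member's reaction energy less the isopropyl member's, is itself a reaction energy: that of a formal exchange, the nitro member's reaction run forwards and the isopropyl member's run backwards.

Between electronic energy and free energy the shifts in reaction energy are +19.3 kcal/mol for the isopropyl member, +18.0 kcal/mol for the nitro member; the difference reads +2.5 kcal/mol in electronic energy and +1.2 kcal/mol in free energy and so changes by 1.3 kcal/mol.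

From 277 reactions of this class 319 pairs were formed and counted: one reaction energy shifts by 18.9 kcal/mol and a pair's difference by 0.6 kcal/mol (median sizes); in eight pairs out of ten the difference changes by 1.1 kcal/mol at most; a lower member can be named in electronic energy in 233 pairs: in free energy the same member is lower in 213, the other in none, and the call is too close in 20; this pair was itself counted for the class.

Looking ahead to the next pair of this class, the difference in electronic energy is kept as the estimate in free energy, with 1.1 kcal/mol either way covering eight cases out of ten; the ranking is kept in 213 of 233 ranked pairs; for a single reaction energy the median shift is 18.9 kcal/mol: at least twice a difference's 0.6 kcal/mol; what is measured is the change of the kind of energy, not the error of the harmonic treatment.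

For this pair the rule is off by 1.3 kcal/mol, a miss outside the 1.1 kcal/mol that covers eight pairs in ten; the isopropyl member stays the lower member, in electronic energy and in free energy.

How often such an estimate holds was counted on some computed cases of the class; for further cases it may hold less often.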